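`[H]/N=[CH:7]/[O:8][CH2:5][O:4]CC`

Student: If I swap the methyl group on O4 for an ethyl group, what happens to the barrier of this fragmentation?

Let us read the structures before any number. The ethyl member is `[H]/N=[CH:7]/[O:8][CH2:5][O:4]CC`, and its reaction as drawn is `[H]/N=[CH:7]/[O:8][CH2:5][O:4]CC>>[O:8]=[CH2:5].[H]/N=[CH:7]/[O:4]CC`. The methyl member is `[H]/N=[CH:7]/[O:8][CH2:5][O:4]C`. In both reactants C7 is the carbon of the carbon-nitrogen double bond, and it is bonded to O8. O8 is bonded to the methylene carbon C5, and C5 is bonded to O4. O4 bears the alkyl group, and that group is the one thing that differs between the two reactions. In the products, O4 sits on C7 and the methylene group has left with O8 as `[CH2:5]=[O:8]`. Three bonds must therefore change as drawn: C7-O4 forms, C7-O8 breaks and C5-O4 breaks, while C5-O8 rises to a double bond. At the transition state the reacting atoms form a ring of four atoms. The varied group thus stands directly on a reacting atom, one that exchanges one bond for another.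

What would one expect from that alone? The forecaster reasoned that ethyl should release slightly more electron density toward O4 than methyl. It thought that this would make O4 a marginally better donor toward C7 and would favour the ethyl member by a trifle. The forecaster judged that the added carbon could turn away from the four reacting atoms and should matter little there. Its committed guess was that the two barriers would come out about the same, with only a small gap expected between them.

For the energies a convention is needed: unless something else is named, an energy here is an electronic energy at B3LYP-D3/TZVP in the gas phase, and a barrier is counted from the reactant as the data set optimised it on its own. The energies are the RGD1 data set's own, at B3LYP-D3/TZVP; the set assigned each saddle point to its reaction with a trained classifier and reports no path followed from any of them at a DFT level; bond orders and charges are ours, at B3LYP-D3(BJ)/def2-SVP on the data set's geometries. On the comparison of the two members, the blind forecast that the two barriers would come out about the same does not hold: the barrier in electronic energy at B3LYP-D3/TZVP in the gas phase (above the reactant as the data set optimised it on its own) for the ethyl member, 59.3 kcal/mol, is higher than that for the methyl member, 57.7 kcal/mol. As for the size of the difference, the blind forecast of 0.4 kcal/mol for the gap between the two barriers in electronic energy at B3LYP-D3/TZVP in the gas phase (above the reactant as the data set optimised it on its own) came out 1.2 kcal/mol too small. Stated from one member to the other, the barrier in electronic energy at B3LYP-D3/TZVP in the gas phase (above the reactant as the data set optimised it on its own) of the ethyl member lies 1.6 kcal/mol above that of the methyl member.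

Now look at the two saddle points themselves. A word on the measures used: the bond orders are of Wiberg's kind, in the IAO basis and the charges are IAO charges, at B3LYP-D3(BJ)/def2-SVP on the data set's geometries. Regarding position, the transition state is central in both members. O4 carries the varied group, and C5-O4 is one of its two changing bonds. For the two breaking bonds, at the transition state of the methyl member, C7-O8 is further along than C5-O4. Setting the two saddle points side by side, the two members are about the same in the mean share of their change in bond order that the three forming and breaking bonds have made, the charge on C7, the charge on O8, the charge on C5, the charge on O4 and the synchronicity, all at the transition state.

The remaining question is where each step ends, and there the reaction energy in electronic energy at B3LYP-D3/TZVP in the gas phase (between the molecules of the two sides, each as the data set optimised it on its own) for the ethyl member, 11.6 kcal/mol, is higher than that for the methyl member, 10.4 kcal/mol.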